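`CC[C:9](CC)=[N+:3]([O-])[O-].C1CC1[CH:1]=[O:7]`

Two ethyl groups sit on C9, which carries no hydrogen. Its third neighbour is N3, reached by a double bond, and N3 bears two oxygens, each drawn with a negative charge. C1 holds one hydrogen and a three-membered carbon ring, and a double bond joins it to O7. The reaction as drawn is `CC[C:9](CC)=[N+:3]([O-])[O-].C1CC1[CH:1]=[O:7]>>CC[C:9](CC)([N+:3](=O)[O-])[C@@H:1](C1CC1)[O-:7]`. Partner A is `CC[C:9](CC)=[N+:3]([O-])[O-]`, which bears N3 and C9, and partner B is `[O:7]=[CH:1]C1CC1`, which bears C1 and O7.

As drawn, from left to right, this step is an addition of a nitronate to an aldehyde, the carbon-carbon step of the Henry reaction.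

One new bond forms, C9-C1. In the drawing, C9-N3 drops to a single bond and C1-O7 drops to a single bond. O7 ends with a negative charge, and N3 ends with a double bond to one of its two oxygens. C9 then has four neighbours: two ethyl groups, N3 and C1.

The bond orders are of Wiberg's kind, in the IAO basis and the charges are IAO charges, at B3LYP-D3(BJ)/ma-def2-SVP (with p functions on hydrogen). How close have C9 and C1 come at the transition state, and what has happened to the two double bonds by then? The optimised structure has a C9-C1 distance of 1.91 Å at the transition state, beside a C9-C1 distance of 1.68 Å at the product end of the path. Its bond orders are a C9-C1 bond order of 0.55 at the transition state, a C9-N3 bond order of 1.07 and a C1-O7 bond order of 1.37. C9-C1 has covered 70% of the way to its product bond order.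

Where between reactant and product does this saddle point lie? This is a late transition state.

Which partner gives electrons on the way there? Partner A has given up 0.53 e of charge at the transition state, and partner B has taken up 0.53 e of charge at the transition state. For the frontier orbitals, the gap from the HOMO of partner A to the LUMO of partner B at B3LYP-D3(BJ)/ma-def2-SVP (with p functions on hydrogen), 3.6 eV, is smaller than the gap from the HOMO of partner B to the LUMO of partner A at B3LYP-D3(BJ)/ma-def2-SVP (with p functions on hydrogen), 7.6 eV.

For the energies that remain, the setting, unless another is named: electronic energy, ωB97M-V/def2-TZVP//B3LYP-D3(BJ)/ma-def2-SVP (with p functions on hydrogen), a conductor-like polarizable continuum model of dimethyl sulfoxide, with a barrier measured from the separated molecules; the geometries were optimised in that medium too.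

What does it cost to bend each partner into its shape at the saddle point? In the calculation, the electronic distortion energy of partner A at B3LYP-D3(BJ)/ma-def2-SVP (with p functions on hydrogen) in a conductor-like polarizable continuum model of dimethyl sulfoxide, 12.8 kcal/mol, is smaller than that of partner B, 20.1 kcal/mol. The two bent partners then meet with an electronic interaction energy of -27.7 kcal/mol between the two distorted partners at the transition state at B3LYP-D3(BJ)/ma-def2-SVP (with p functions on hydrogen) in a conductor-like polarizable continuum model of dimethyl sulfoxide.

How high is the barrier for the whole step? The calculation gives a barrier of 4.5 kcal/mol at ωB97M-V/def2-TZVP//B3LYP-D3(BJ)/ma-def2-SVP (with p functions on hydrogen) in a conductor-like polarizable continuum model of dimethyl sulfoxide, in electronic energy, above the separated molecules.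

Where does the step end? It ends with a 0.6 kcal/mol reaction energy at ωB97M-V/def2-TZVP//B3LYP-D3(BJ)/ma-def2-SVP (with p functions on hydrogen) in a conductor-like polarizable continuum model of dimethyl sulfoxide, in electronic energy, between the separate, relaxed molecules of the two sides.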